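`Fc1cccc([N:7]=[N+:5]=[N-:4])c1.CO[C:9](C)=[CH2:1]`

Five atoms make up the ring in which the bonds change: N7, N5 and N4 from the azide, C1 and C9 from the alkene. The reaction as drawn is `Fc1cccc([N:7]=[N+:5]=[N-:4])c1.CO[C:9](C)=[CH2:1]>>CO[C@:9]1(C)[N:4]=[N:5][N:7](c2cccc(F)c2)[CH2:1]1`. The step drawn here, read from left to right, is a 1,3-dipolar cycloaddition of an azide to an alkene.

In the azide `[N-:4]=[N+:5]=[N:7]c1cccc(F)c1`, the three nitrogens stand in a chain: N7 carries the benzene ring with its fluorine, N5 in the middle bears the formal positive charge, and N4 at the free end bears the formal negative charge. In the alkene `[CH2:1]=[C:9](C)OC`, C9 carries a methoxy group and a methyl group, while C1 is the methylene end of the double bond. Two bonds form, N7-C1 and N4-C9. The product `CO[C@@:9]1(C)[CH2:1][N:7](c2cccc(F)c2)[N:5]=[N:4]1` holds a ring of five atoms. In that ring N4 and N5 are joined by a double bond, N5 and N7 by a single bond, and C1 and C9 by a single bond. N7-N5 drops to a single bond, and so does C1-C9. C9 keeps its methoxy and methyl groups and is now a stereocentre, and N7 keeps the benzene ring.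

The path from the reactant end comes next. Energies are given in electronic energy at B3LYP-D3(BJ)/def2-SVP in the gas phase and a barrier is counted from the complex of the two partners, unless something else is named. The charges are IAO charges and the bond orders are of Wiberg's kind, in the IAO basis.

N7 and C1 are one pair of atoms to watch on the ascent, N4 and C9 the other. How far apart do they stand at a point on the way up? 23% of the way along the stretch of the path in which the bonds change, the electronic energy at B3LYP-D3(BJ)/def2-SVP in the gas phase lies 21.2 kcal/mol above the complex of the two partners; N7-C1 measures 2.31 Å (bond order 0.16), N4-C9 measures 2.40 Å (0.15).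

The ring runs N7, N5, N4, C9, C1 and back to N7. Where does the transition state lie? 41% of the stretch of the path in which the bonds change lies before the transition state. The two forming bonds have made 34% of their change in bond order at the transition state, on average: by that measure (under 40% early, over 60% late) it is early; where it lies on the way, in per cent of the stretch, is another measure.

That leaves the height of this point. How high is the transition state? The climb comes out as a barrier of 23.9 kcal/mol in electronic energy above the complex of the two partners at B3LYP-D3(BJ)/def2-SVP in the gas phase. Beside it stands a barrier of 27.4 kcal/mol in electronic energy above the complex of the two partners at ωB97M-V/def2-TZVP//B3LYP-D3(BJ)/def2-SVP in the gas phase. The path has a single stage.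

The descent remains, and the same two pairs of atoms are the ones to read. What do N7-C1 and N4-C9 measure on the far side of the transition state? 97% of the way along the stretch of the path in which the bonds change, the electronic energy at B3LYP-D3(BJ)/def2-SVP in the gas phase lies 8.3 kcal/mol below the complex of the two partners; N7-C1 measures 1.58 Å (bond order 0.91), N4-C9 measures 1.60 Å (0.87). At 97% of that stretch the path is not yet at its end: the energy there lies 13.0 kcal/mol above the minimum at the product end of the path. The calculation gives a reaction energy of -21.3 kcal/mol in electronic energy between the minima at the two ends of the path at B3LYP-D3(BJ)/def2-SVP in the gas phase.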